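The forecaster thought first of a rearrangement in which everything moves within one ring of reacting atoms. The starting ether is `FC(F)[C@H:7]([O:8][CH:2]=[CH2:6])[CH:4]=[CH2:9]` and the aldehyde it turns into is `FC(F)/[CH:7]=[CH:4]/[CH2:9][CH2:6][CH:2]=[O:8]`. Reading the drawn structures, O8 links the vinyl end, C2 and C6, to the allyl part, C7, C4 and C9, and C7 also carries the difluoromethyl group. C6-C9 forms. O8-C7 breaks. C2-O8 rises to a double bond, and so does C7-C4. C6-C2 drops to a single bond, and C4-C9 does likewise. The reacting atoms make a ring of six at the transition state, and the path in question has that ring as a boat.

The forecaster reasoned that the boat should cost extra energy against the chair of the same molecule. It reasoned that the difluoromethyl group on C7 would work against positive character on that carbon as the oxygen leaves, and that this should push the barrier upward. The forecaster judged that making an aldehyde would release energy, which it thought would keep the transition state from lying toward the product side. A transition state midway along the path was therefore expected. The breaking carbon-oxygen bond was expected to be stretched past a single bond but still some way from cleaved. The forecaster pictured the forming carbon-carbon bond as still long, and it thought the boat would push the two ends somewhat further apart than a chair does.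

Now to the optimised saddle point, which has a single imaginary frequency of 392i cm-1. The new carbon-carbon contact comes out as C6-C9 measuring 2.45 Å at the transition state. On that distance, the forecast of 2.28 Å for C6-C9 came out 0.17 Å too short. The bond to oxygen starts as O8-C7 measuring 1.42 Å at the reactant end of the path, and the saddle point has O8-C7 measuring 1.98 Å at the transition state. The forecast of 1.95 Å for O8-C7 came out 0.03 Å too short, which counts as a hit.

How far have the two bonds come by then? A word on conventions: charges are IAO charges and bond orders are Wiberg bond orders in the IAO basis, at B3LYP-D3(BJ)/def2-SVP. The computed structure shows C6-C9 with a bond order of 0.28 at the transition state and O8-C7 with a bond order of 0.37. In terms of progress, C6-C9 has covered 28% of the way to its product bond order, while O8-C7 has covered 60% of the way to its product bond order. Over the pair, the two forming and breaking bonds have made 44% of their change in bond order on average. As to where the saddle point lies along the path, the blind forecast that the transition state would be central holds: the saddle point is central.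

What remains is the height of the climb. For the energies, unless something else is named, an energy here is an electronic energy at ωB97M-V/def2-TZVP on geometries from B3LYP-D3(BJ)/def2-SVP in the gas phase, and a barrier is counted from the reactant at its lowest located minimum. The rearrangement has a reaction energy in electronic energy between the separate, relaxed molecules of the two sides at ωB97M-V/def2-TZVP//B3LYP-D3(BJ)/def2-SVP in the gas phase that comes to -19.5 kcal/mol. To get there the molecule faces a 36.5 kcal/mol barrier in electronic energy above the reactant at its lowest located minimum at ωB97M-V/def2-TZVP//B3LYP-D3(BJ)/def2-SVP in the gas phase. For this height, the blind forecast of 33.5 kcal/mol for the barrier in electronic energy above the reactant at its lowest located minimum at ωB97M-V/def2-TZVP//B3LYP-D3(BJ)/def2-SVP in the gas phase came out 3.0 kcal/mol too low.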